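`CO[C:6]([CH:7]=[CH2:9])=[CH2:2].C[C:8](c1ccccc1)=[S:3]`

Notes to self, from the drawing alone: the diene end C2 is a methylene bonded to C6, and C6 carries a methoxy group, while C8 carries a methyl group and a phenyl group and is double-bonded to sulfur, S3. The reaction as drawn: `CO[C:6]([CH:7]=[CH2:9])=[CH2:2].C[C:8](c1ccccc1)=[S:3]>>CO[C:6]1=[CH:7][CH2:9][S:3][C@:8](C)(c2ccccc2)[CH2:2]1`. As drawn, from left to right, this step is a hetero-Diels-Alder reaction of a diene with a thiocarbonyl compound.

Two molecules stand on the left. The first is an open chain of four carbons, running C2, C6, C7, C9, with double bonds at C2-C6 and C7-C9 and a single bond at C6-C7 between them. C9 is the second methylene end of the chain, and C7 bears one hydrogen. The second molecule is the thiocarbonyl compound, in which S3 is a terminal atom and C8 bears no hydrogen. One molecule stands on the right, a ring of six atoms, C2, C6, C7, C9, S3 and C8, with sulfur as its one heteroatom. Two bonds are new on this side. C2-C8 forms between a methylene end of the diene and the thiocarbonyl carbon. C9-S3 forms between the other methylene end and sulfur. C2-C6 drops to a single bond, C7-C9 drops to a single bond, and C8-S3 drops to a single bond. C6-C7 rises to a double bond, the one double bond of the ring, and its C6 end bears the methoxy group. In the product, C8 has four different neighbours, namely S3, C2, the methyl carbon and the phenyl ring, and it is drawn with one definite configuration.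

All energies are electronic energies in the gas phase; reaction energies are differences between the separate, relaxed molecules of the two sides; both levels are run on one set of geometries, from B3LYP-D3(BJ)/def2-SVP. This step's reaction energy reads -36.7 kcal/mol at M06-2X/def2-TZVP and -39.2 kcal/mol at ωB97M-V/def2-TZVP: the reaction energy shifts by -2.5 kcal/mol. Over 160 counted steps of this class, shifts run from -4.3 kcal/mol to -1.4 kcal/mol in eight cases of ten, with a median of -2.8 kcal/mol; this step, one of those counted, lies inside that span. As to a further step of the class, the estimate of the reaction energy at ωB97M-V/def2-TZVP is the value at M06-2X/def2-TZVP less 2.8 kcal/mol, give or take 1.5 kcal/mol (how far that span reaches from its median); what the margin covers is the shift's spread among the counted steps, not the error of either level; in this class the margin exceeds half of the median shift (1.5 kcal/mol against 2.8 kcal/mol): eight of ten counted steps shift the same way, by anything from -4.3 kcal/mol to -1.4 kcal/mol, so the rule gives the direction rather than the size. Applied to this step, the rule turns -36.7 kcal/mol into -39.5 kcal/mol (less 2.8 kcal/mol); the calculation at ωB97M-V/def2-TZVP has -39.2 kcal/mol, a gap of 0.3 kcal/mol, inside the margin; if the 2.8 kcal/mol is left out, the gap comes to 2.5 kcal/mol.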